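`CC(O)(C[CH:5]=[O:7])[C:4](=O)[CH3:1]`

At the saddle point of this step the bonds change within a ring of four reacting atoms: C1, C4, O7 and C5. The step as drawn is `CC(O)(C[CH:5]=[O:7])[C:4](=O)[CH3:1]>>CC1(O)C[CH:5]([CH3:1])[O:7][C:4]1=O`. The bonds that change in this step: a carbon-carbon bond forms, a carbon-oxygen bond forms, a carbon-carbon bond breaks and a carbon-oxygen double bond becomes a single bond; the members of its class, steps that start from one molecule, drawn from two public data sets and recomputed here, share this pattern. The sorting looks at the changing bonds and at which of them share an atom, at nothing beyond in the molecule; the members hold up to 10 non-hydrogen atoms.

The reactant, `[CH3:1][C:4](=O)C(C)(O)C[CH:5]=[O:7]`, is an open chain with two carbonyl groups, a ketone and an aldehyde. The ketone carbon C4 carries the methyl carbon C1 and is joined to a quaternary carbon, which bears a hydroxyl group and a second methyl group. From that quaternary carbon a methylene group leads to the aldehyde carbon C5, which bears one hydrogen and is double-bonded to O7. In the step C1-C4 breaks and C5-C1 forms, and the methyl group held by C4 ends on C5. C4-O7 forms, and C5-O7 drops to a single bond. The product, `[CH3:1][CH:5]1CC(C)(O)[C:4](=O)[O:7]1`, is a lactone with a new five-membered ring, closed through O7. C4 is now an ester carbonyl carbon, bonded to O7 in place of C1, and C5 now bears C1, one hydrogen and the ring oxygen O7.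

One level throughout, B3LYP-D3(BJ)/def2-SVP, gas phase, geometries and harmonic frequencies included; in this class one molecule passes through the saddle point; each barrier is taken from the minimum at the reactant end of the path. To the electronic barrier is added the change in zero-point energy, the energy that a molecule's vibrations keep even at absolute zero. For this step the calculation gives 74.5 kcal/mol in electronic energy and 73.6 kcal/mol with zero-point energy: its correction is -0.9 kcal/mol. -2.3 kcal/mol is the median correction over 118 of the class's steps, and -3.8 kcal/mol to -1.5 kcal/mol holds four in five of them; the step told here lies over that range. With only the electronic barrier of a further step in hand: take off 2.3 kcal/mol, keep 1.5 kcal/mol as margin; at least four of five counted steps lay inside. Checked on this step itself: 72.2 kcal/mol from the rule, 73.6 kcal/mol from the calculation, a distance of 1.4 kcal/mol, inside the margin; the margin is the greater distance from the median to an end of the range, so a step past the end nearer the median may still fall inside it.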